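What sits at the reacting atoms can be read from the reaction as drawn: `[CH:5]#[N+:3][NH-:7].C[C:8](C)=[N:2]CC#N>>C[C:8]1(C)[NH:7][N:3]=[CH:5][N:2]1CC#N`.

The step drawn here, read from left to right, is a 1,3-dipolar cycloaddition of a nitrile imine to an imine.

What does the left-hand side hold? In the nitrile imine `[CH:5]#[N+:3][NH-:7]`, C5 carries one hydrogen and a triple bond to N3. N3 bears a positive formal charge and is joined to N7, which bears a negative formal charge and one hydrogen. In the imine `C[C:8](C)=[N:2]CC#N`, C8 carries two methyl groups and a double bond to N2. N2 carries a methylene group, and that methylene ends in a cyano group.

What stands on the right-hand side? The product `C[C:8]1(C)[NH:7][N:3]=[CH:5][N:2]1CC#N` bears no formal charges and contains a ring of five atoms, running C8, N7, N3, C5, N2.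

Which bonds are new? Two bonds form: C5-N2 and N7-C8. N2 now has three carbon neighbours: C5, C8 and the methylene carbon. C8 is bonded to two nitrogens and two methyl groups.

Which bonds are gone? No atom leaves its partner altogether. N2-C8 drops to a single bond, and C5-N3, triple on the left, is drawn as a double bond in the ring.

A reaction energy is the difference between the separate, relaxed molecules of the two sides; only the level of the energy changes: the geometries are those of B3LYP-D3(BJ)/def2-SVP; the energies are electronic, in the gas phase.

At M06-2X/def2-TZVP this step's reaction energy is -59.2 kcal/mol; at ωB97M-V/def2-TZVP it is -61.6 kcal/mol; the shift is -2.4 kcal/mol.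

For this class (49 counted steps), the median shift is -2.6 kcal/mol and eight of ten fall between -3.2 kcal/mol and -1.9 kcal/mol; this step, one of those counted, lies inside that span.

As to a further step of the class, take 2.6 kcal/mol off the value at M06-2X/def2-TZVP, and the result estimates its reaction energy at ωB97M-V/def2-TZVP, usually to within 0.7 kcal/mol (how far the span above reaches from its median); the margin is on the shift between the two levels alone, not on how accurate either level is.

Worked on this step, -59.2 kcal/mol less 2.6 kcal/mol makes -61.8 kcal/mol; the calculation at ωB97M-V/def2-TZVP has -61.6 kcal/mol; 0.2 kcal/mol apart, inside the margin.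

How often such an estimate holds was counted on some computed cases of the class; for further cases it may hold less often.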